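Start with what the drawing of `CO[C:4](=[CH2:3])[O:7][CH2:8]/[CH:9]=[CH:5]/c1ccco1` shows. C4 carries a methoxy group, a double bond to the terminal methylene C3, and the oxygen O7. O7 is bound to the methylene C8, and C8 leads through C9 to C5, which bears a furyl ring of five atoms. The chain C3, C4, O7, C8, C9, C5 counts six atoms, with a double bond at either end of it.

In the product `CO[C:4]([CH2:3][C@@H:5](c1ccco1)[CH:9]=[CH2:8])=[O:7]` the furyl-bearing carbon C5 is joined to C3. The C3-C5 bond forms and the O7-C8 bond breaks. C4-O7 rises to a double bond, that of a methyl ester, and C8-C9 rises to a double bond, that of a terminal vinyl group. C3-C4 drops to a single bond, and C9-C5 drops to a single bond too. C5 ends as a stereocentre carrying furyl, vinyl and the ester-bearing methylene. At the saddle point the reacting atoms form a ring of six atoms in a chair shape, and that structure, like the minima on both sides, was optimised at B3LYP-D3(BJ)/def2-SVP.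

What has to be known before any barrier is quoted? From where is it counted, and in which kind of energy? The convention comes before anything else: barriers are counted from the reactant at its lowest located minimum; unless something else is named they are given in electronic energy, in the gas phase, at B3LYP-D3(BJ)/def2-SVP.

How high is the step at the level of the geometries, and what do the other levels make of the same saddle point? Asked of all six levels in turn, with the saddle point and the minima on both sides kept as optimised at B3LYP-D3(BJ)/def2-SVP, the barrier in electronic energy above the reactant at its lowest located minimum in the gas phase comes to 20.3 kcal/mol at B3LYP-D3(BJ)/def2-SVP, 27.1 kcal/mol at M06-2X/6-31G(d), 23.9 kcal/mol at PBE0-D3(BJ)/def2-SVP, 25.8 kcal/mol at ωB97M-V/def2-TZVP, 24.5 kcal/mol at ωB97X-D/6-311+G(d,p) and 27.5 kcal/mol at ωB97X-D/def2-SVP.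

A sceptic then asks what lies on the far side of the saddle point. At the geometry's own level the product side shows a reaction energy in electronic energy between the separate, relaxed molecules of the two sides at B3LYP-D3(BJ)/def2-SVP in the gas phase that comes to -28.2 kcal/mol. With the triple-zeta basis set the calculation arrives at a reaction energy in electronic energy between the separate, relaxed molecules of the two sides at ωB97M-V/def2-TZVP//B3LYP-D3(BJ)/def2-SVP in the gas phase that comes to -31.7 kcal/mol.

How far does each barrier stand from that of the geometry's own level? The levels come in the order used above. For the first of them, going from B3LYP-D3(BJ)/def2-SVP to M06-2X/6-31G(d)//B3LYP-D3(BJ)/def2-SVP, in electronic energy in the gas phase, raises the barrier, counted from the reactant at its lowest located minimum, by 6.7 kcal/mol. Next, going from B3LYP-D3(BJ)/def2-SVP to PBE0-D3(BJ)/def2-SVP//B3LYP-D3(BJ)/def2-SVP, in electronic energy in the gas phase, raises the barrier, counted from the reactant at its lowest located minimum, by 3.6 kcal/mol. Then, going from B3LYP-D3(BJ)/def2-SVP to ωB97M-V/def2-TZVP//B3LYP-D3(BJ)/def2-SVP, in electronic energy in the gas phase, raises the barrier, counted from the reactant at its lowest located minimum, by 5.5 kcal/mol. Two levels remain, and they share a functional while differing in basis set. With the one, going from B3LYP-D3(BJ)/def2-SVP to ωB97X-D/6-311+G(d,p)//B3LYP-D3(BJ)/def2-SVP, in electronic energy in the gas phase, raises the barrier, counted from the reactant at its lowest located minimum, by 4.2 kcal/mol. With the other, going from B3LYP-D3(BJ)/def2-SVP to ωB97X-D/def2-SVP//B3LYP-D3(BJ)/def2-SVP, in electronic energy in the gas phase, raises the barrier, counted from the reactant at its lowest located minimum, by 7.2 kcal/mol.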